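How far does the barrier of this ring opening depend on the kind of calculation, and what can be carried over to a next step of the same sort?

Let us read the groups off the drawing: in `[H]/N=C\[C@H:9]1[C-:7](C)[N+:3]1=[CH2:8]>>[H]/N=C\[CH:9]=[C:7](/C)[N:3]=[CH2:8]` a methyl group sits on C7, a hydrogen and an imine group sit on C9, and a methylene end, C8, sits on N3. The class of this step gathers steps that start from one molecule, drawn from a public data set and recomputed alike, in each of which, as here, a carbon-nitrogen bond breaks and a carbon-carbon single bond becomes a double bond. Of a structure only the changing bonds, and which of them have an atom in common, decide on membership; 10 non-hydrogen atoms is the largest member's size.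

The reactant is built on a three-membered ring of C7, C9 and N3. C7 carries a formal negative charge and N3 a formal positive charge, and N3 is doubly bonded to C8. C9 has four neighbours: the hydrogen, the imine carbon, C7 and N3. The imine group lies outside the ring, as a carbon doubly bonded to a nitrogen that bears one hydrogen. In the step, C9-N3 breaks, which opens the ring, and C7-C9 rises to a double bond. The product, `[H]/N=C\[CH:9]=[C:7](/C)[N:3]=[CH2:8]`, is an open chain with no formal charges: N3 now bears C7 and C8 alone, and C7 and C9 each have three neighbours.

On geometries from B3LYP-D3(BJ)/def2-SVP throughout: electronic energies in the gas phase, with barriers from the minimum at the reactant end of the path. The barrier of this step: 8.0 kcal/mol at B3LYP/def2-SVP; 8.5 kcal/mol at B3LYP-D3(BJ)/def2-SVP; the move, +0.5 kcal/mol. Among the 87 steps of its class computed alike the median move is +0.2 kcal/mol; between -0.1 kcal/mol and +0.5 kcal/mol lie eight of ten: this step lies at the upper edge of that span. In the median the class hardly moves, by +0.2 kcal/mol: what matters is the allowance; what carries over to a next step computed alike is the barrier at B3LYP/def2-SVP plus the class's median, with an allowance of 0.3 kcal/mol, as an estimate of the barrier at B3LYP-D3(BJ)/def2-SVP: the sum lay that near in eight of ten or more of the steps counted. With nothing added this step's barriers at B3LYP/def2-SVP and at B3LYP-D3(BJ)/def2-SVP lie 0.5 kcal/mol apart; adding the median gives 8.2 kcal/mol and leaves 0.3 kcal/mol: within the allowance. This step belongs to the 87 steps counted.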